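In `[H]/[N:1]=[CH:9]/[C:3]1(N)N[C:4]1(C)[NH:5]N>>C/[C:4](N/[C:3](N)=[CH:9]\[NH2:1])=[N:5]/N`, what has to become of N1-H5, N5-H5 and C3-C4, and how far does the step's barrier depend on the kind of calculation?

A hydrogen-nitrogen bond forms, a carbon-carbon bond breaks, a hydrogen-nitrogen bond breaks, a carbon-carbon single bond becomes a double bond, a carbon-nitrogen single bond becomes a double bond and a carbon-nitrogen double bond becomes a single bond: this pattern the step shares with the other members of its class, steps that start from one molecule, all from a public data set, all recomputed alike. Of a structure only the changing bonds, and which of them have an atom in common, decide on membership; 10 non-hydrogen atoms is the largest member's size.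

Let us take it patiently from the drawing. N1-H5 forms and N5-H5 breaks, and C3-C4 breaks in the same step. The reactant is one neutral molecule built on a three-membered ring of C3, C4 and a nitrogen atom that bears one hydrogen. C3 carries an amino group and C9, a carbon with one hydrogen, double-bonded to N1, and N1 bears a hydrogen of its own. C4 carries a methyl group and N5, which bears H5 and a terminal amino group. C4-N5 rises to a double bond, C3-C9 rises to a double bond, and N1-C9 drops to a single bond. What is new in the product is an open chain in which the former ring nitrogen alone links C3 and C4; N1, now bearing two hydrogens, is an amino group on C9. At the saddle point the reacting atoms form a ring of six atoms: N1, C9, C3, C4, N5 and H5.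

Geometries from B3LYP-D3(BJ)/def2-SVP; on them electronic energies in the gas phase, barriers from the minimum at the reactant end of the path. -0.8 kcal/mol: by so much this step's barrier moves from B3LYP/def2-SVP, 15.9 kcal/mol, to B3LYP-D3(BJ)/def2-SVP, 15.1 kcal/mol. The class's own record, 46 steps computed alike: a median move of -0.7 kcal/mol, eight of ten from -1.4 kcal/mol to -0.2 kcal/mol: this step lies inside that span. For a next step computed alike expect the barrier at B3LYP-D3(BJ)/def2-SVP within 0.7 kcal/mol of its barrier at B3LYP/def2-SVP plus the class's median: eight of ten or more of the counted steps lay inside. Left as it stands, this step's 15.9 kcal/mol at B3LYP/def2-SVP lies 0.8 kcal/mol from its barrier at B3LYP-D3(BJ)/def2-SVP; the class's median added gives a sum of 15.2 kcal/mol, 0.1 kcal/mol away: within the allowance. The 46 steps counted include this step. This step's barrier is better taken from ωB97M-V/def2-TZVP, which on the same geometries gives 23.4 kcal/mol.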